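What does the step `Cc1ccc([C:2]#[N+:3][CH-:4][C:5](C)=[CH2:7])cc1>>Cc1ccc([C:2]2=[N:3][CH:4]=[C:5](C)[CH2:7]2)cc1` build from its open-chain reactant, and which bonds between the labelled atoms are new or gone?

C2, one end of the new bond, carries a para-tolyl group and is triply bonded to N3. C7, the other end, is the terminal methylene carbon of a carbon-carbon double bond to C5, and C5 bears a methyl group and is joined to C4. C4 carries one hydrogen and the formal negative charge; its neighbour N3 carries the formal positive charge.

As drawn, from left to right, this step is a 1,5-electrocyclisation of a C-vinyl nitrile ylide.

The reactant is a charge-separated open chain, with C2, N3, C4, C5 and C7 in a row. The product is a neutral five-membered ring with one nitrogen and four carbons.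

C2-C7 forms, and it is the one new bond of the step. No bond is gone as drawn. C2-N3 is triple in the reactant and double in the product. C5-C7 drops to a single bond, and C4-C5 rises to a double bond. C7 is the one saturated ring carbon, a methylene between C2 and C5. The product drawing has no formal charge on N3 or C4.

Each reaction energy is taken between the reactant and the product, each at its lowest located minimum; both levels are run on one set of geometries, from B3LYP-D3(BJ)/def2-SVP; the energies are electronic, in the gas phase.

The reaction energy of this step is -46.4 kcal/mol at M06-2X/def2-TZVP, -49.8 kcal/mol at ωB97M-V/def2-TZVP: a shift of -3.4 kcal/mol.

Among the 99 steps counted for this class, shifts run from -4.2 kcal/mol to -3.2 kcal/mol in eight cases of ten, with a median of -3.9 kcal/mol; this step is among those counted and lies inside that span.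

Given a further step of the class, take 3.9 kcal/mol off its reaction energy at M06-2X/def2-TZVP to estimate the one at ωB97M-V/def2-TZVP; 0.7 kcal/mol is the margin, that span's farthest reach from its median; the margin tells how well the one level can stand in for the other in this class, not how accurate either is.

Worked on this step, -46.4 kcal/mol less 3.9 kcal/mol makes -50.3 kcal/mol; at ωB97M-V/def2-TZVP the calculation gives -49.8 kcal/mol; the difference, 0.5 kcal/mol, is inside the margin.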